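What happens to the bonds when this sulfinate becomes this sulfone, and what does the calculation say about the step?

Start with the drawing and the groups at its reacting atoms: `O=[S@@:7](c1ccccc1)[O:8][CH2:6][C:5]#[C:3]c1ccco1>>O=[S:7](c1ccccc1)(=[O:8])[C:3](c1ccco1)=[C:5]=[CH2:6]`. As drawn, from left to right, this step is a [2,3] rearrangement of a propargyl sulfinate to an allenyl sulfone.

On the left, S7 carries a phenyl ring, an unlabelled oxygen joined by a double bond, and O8, joined by a single bond; the sulfur is drawn as a stereocentre. O8 links S7 to the methylene carbon C6. Next to C6 stands C5, and C5 is joined to C3 by a triple bond. C3 carries a furan ring, attached through the ring carbon next to the ring oxygen.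

On the right stands a sulfone whose sulfur bears the phenyl ring and two oxygens. Its carbon chain is an allene with C5 at the centre. One end of that allene, C3, bears both the sulfur and the furan ring, and the other end, C6, bears two hydrogens.

Now the bonds, read from the two drawings. The new bond is C3-S7, and it joins the two ends of the five-atom chain S7, O8, C6, C5, C3. The bond that is gone is C6-O8. O8-S7 rises to a double bond, and with two doubly bonded oxygens the sulfur is no stereocentre on the right. C5-C6 rises to a double bond. C3-C5, a triple bond on the left, is a double bond on the right.

Both levels are run on one set of geometries, from B3LYP-D3(BJ)/def2-SVP; electronic energies in the gas phase are used throughout; reaction energies are differences between the reactant and the product, each at its lowest located minimum. This step's reaction energy is 1.5 kcal/mol at B3LYP-D3(BJ)/def2-SVP and -11.2 kcal/mol at B3LYP-D3(BJ)/def2-TZVP: the reaction energy shifts by -12.7 kcal/mol; the two levels give the reaction energy opposite signs. For this class (85 counted steps), the same change of level shifts the reaction energy by -14.3 kcal/mol in the median, by -15.3 kcal/mol to -13.0 kcal/mol in eight of ten; among those counted, this step lies over that span. For a further step in this class, the reaction energy at B3LYP-D3(BJ)/def2-TZVP is estimated as the one at B3LYP-D3(BJ)/def2-SVP less 14.3 kcal/mol, usually to within 1.3 kcal/mol, as far as that span reaches from the median; such a margin covers the move from one level to the other and says nothing of the error left at the second. On this step: 1.5 kcal/mol less 14.3 kcal/mol gives -12.8 kcal/mol; the calculation at B3LYP-D3(BJ)/def2-TZVP has -11.2 kcal/mol, a gap of 1.6 kcal/mol, outside the margin; without the median shift the two values lie 12.7 kcal/mol apart.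

How often such an estimate holds was counted on some computed cases of the class; for further cases it may hold less often.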